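`C=C[C:5]#[N+:9][O-:7].O=C/[CH:1]=[CH:8]/Cl`

Five atoms, C5, N9, O7, C8 and C1, make up the ring in which the bonds change. Three of them, C5, N9 and O7, belong to one reactant, `C=C[C:5]#[N+:9][O-:7]`, and the remaining two, C1 and C8, belong to the other, `O=C/[CH:1]=[CH:8]/Cl`. In the three-atom chain of the former, the carbon C5 is joined by a triple bond to N9, which carries a formal positive charge. N9 is joined by a single bond to O7, a terminal oxygen with a formal negative charge. C5 also carries a vinyl group, and the carbon-carbon double bond of this group appears unchanged in the product as drawn. The second reactant is an aldehyde with a chlorine at the far end of its carbon chain. C1 and C8 are the two carbons of its carbon-carbon double bond, C1 carries the formyl group, C8 carries the chlorine, and each of the two also carries one hydrogen. The formyl group and the chlorine are drawn on opposite sides of this double bond.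

The whole change is written `C=C[C:5]#[N+:9][O-:7].O=C/[CH:1]=[CH:8]/Cl>>C=C[C:5]1=[N:9][O:7][C@H:8](Cl)[C@H:1]1C=O`. C5-C1 forms, joining the chain's carbon to the carbon with the formyl group, and O7-C8 forms in the same step, joining the chain's oxygen to the carbon with the chlorine. C5-N9 drops to a double bond, and C1-C8 drops to a single bond. No atom is lost: the product, `C=C[C:5]1=[N:9][O:7][C@H:8](Cl)[C@H:1]1C=O`, holds every atom of both reactants. Its ring of five atoms contains three carbons, with N9 and O7 bonded to each other. The vinyl group stays on C5, which is now a ring carbon double-bonded to N9. The formyl group stays on C1, which stands between C5 and C8. The chlorine stays on C8, which is bonded to the ring oxygen O7. C1 and C8 each keep one hydrogen, and both are drawn as stereocentres.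

As drawn, this reaction is a 1,3-dipolar cycloaddition of a nitrile oxide to an alkene; a card of that class is counted over 40 such reactions that we have computed ourselves, each with a path that joins its two ends; all of them pair a nitrile oxide with an (E)-1,2-disubstituted alkene, come from parent structures in which the group on the nitrile oxide's carbon and the (E) group on the beta carbon of the enal are varied, and have 9 to 11 non-hydrogen atoms in all. At ωB97M-V/def2-TZVP//B3LYP-D3(BJ)/def2-SVP in the gas phase, all energies are electronic; a barrier counts from the separated molecules. On the card the middle eight tenths of the barriers run from 8.7 kcal/mol to 16.8 kcal/mol, around a median of 11.9 kcal/mol. As an estimate for a member left out, the median of the others has a mean absolute error of 2.6 kcal/mol; for 45% of the members it lies within two kcal/mol. This reaction's own estimate, made without it, is 11.8 kcal/mol. Computed for this reaction itself, the barrier is 11.9 kcal/mol. Among the card's barriers this one lies inside the span that holds eight of ten. The estimate came out 0.1 kcal/mol too low, a miss smaller than the card's mean error of 2.6 kcal/mol. At the saddle point, for C5-C1 the card's middle eight tenths run from 2.07 Å to 2.26 Å, the card's estimate is 2.17 Å, the calculated length 2.16 Å; for O7-C8 the card's middle eight tenths run from 2.21 Å to 2.47 Å, the card's estimate is 2.35 Å, the calculated length 2.21 Å. The saddle point is early, judged by how far the bond changes have come.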